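Given the reaction `C\C=C(/C=C/C=C/C=C/C=C/C(=O)O)[C@]1([OH:9])[C@H]2CC=C(C)C[C@@H]2C=C[C@@]1(C)O.Cn1cc[n+:2]([C:7](C)=O)c1.CC(=O)[O-:8]>>C\C=C(/C=C/C=C/C=C/C=C/C(=O)O)[C@]1([O:9][C:7](C)=O)[C@H]2CC=C(C)C[C@@H]2C=C[C@@]1(C)O.CC(=O)[OH:8].Cn1cc[n:2]c1`, how high is the barrier and how long are C7-N2 and O9-H9 at the saddle? In the substrate, O9 is a hydroxyl oxygen on a ring carbon and H9 is its hydrogen. In the acetyl methylimidazolium, the acetyl carbon C7 is bonded to the ring nitrogen N2, and this ion carries a positive charge. The acetate carries a negative charge on O8. In the products, O9 is bonded to C7, O8 is bonded to the former H9, and the methylimidazole is neutral. O9-C7 forms, H9-O8 forms, C7-N2 breaks and O9-H9 breaks. As drawn, the step is an acyl transfer from an acyl imidazolium ion to an alcohol, with a carboxylate taking the proton.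

The forecaster was given the drawings, the bonds that change, the method and what was asked, but no number. The forecaster reasoned that strong ion pairing would stabilise the reactants and would cancel much of the reactivity of the acylating agent. The forecaster argued that the barrier should not vanish, since the partners would have to reorganise for the acetate to reach H9 while O9 approached C7. It thought that some electrostatic attraction would be lost as well. The forecaster judged the barrier by weighing these effects. The forecaster pictured a transition state resembling a tetrahedral adduct. The forecaster reasoned that the acyl group would be very electrophilic and the imidazole a good leaving group, so C7-N2 should be noticeably stretched. It reasoned that an alcohol would be far less acidic than acetic acid, so the proton should not move fully until O9 had bonded substantially to C7. The forecaster thought that bonding to the cationic carbon would acidify the hydroxyl group, so H9 should be shared between O9 and O8, with O9-H9 stretched.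

The coordinates and energies were taken from OrbMol v2, which is a neural network potential. The potential stands in for ωB97M-V/def2-TZVPD. Each electronic energy includes a correction from a small network trained on related steps at the potential's target DFT level. Values are gas-phase electronic energy, measured from the minimum on the reactant side; at the reactant end the molecules lie together as a single complex. For the climb, the calculation yields a 24.3 kcal/mol barrier. The blind forecast of 16.0 kcal/mol for the barrier lies 8.3 kcal/mol under the calculated value. The same step has a reaction energy of -3.0 kcal/mol, between the minima at either end, the products lying together as one complex. The start is one located arrangement of the partners, in one conformer, which need not be the lowest.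

Next come the bonds, and the Wiberg bond orders stem from GFN2-xTB. The optimised structure of the saddle point has O9-C7 of length 1.79 Å in the transition state and an H9-O8 distance of 1.07 Å at the transition state. Their counterparts in the products are an O9-C7 distance of 1.37 Å in the path's last minimum and an H9-O8 distance of 0.98 Å at the end of the path. The same two bonds carry a bond order of 0.51 for O9-C7 in the transition structure and a bond order of 0.63 for H9-O8.

The bond to the leaving nitrogen carries a bond order of 0.73 for C7-N2. Its lengths are a C7-N2 distance of 1.45 Å at the path's start and a C7-N2 distance of 1.58 Å at the transition state. The forecast of 1.75 Å for C7-N2 is 0.17 Å longer than the calculated value.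

The bond from O9 to the proton carries a bond order of 0.19 for O9-H9. The computation finds O9-H9 of length 0.98 Å at the reactant end of the path and an O9-H9 distance of 1.45 Å at the saddle point. The forecast of 1.20 Å for O9-H9 is 0.25 Å shorter than the calculated value. Zero-point energy is missing from the electronic energies, and a hydrogen moves in this step. A hydrogen bond that is not drawn joins a hydroxyl hydrogen of the substrate that stays on its atom to O8 at the start and at the transition state. The path ends with the imidazole off the carbon, and a shallow adduct in between cannot be ruled out at the reference level.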